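The reaction as drawn is `c1coc([C:11]2=[CH:4][C@@H:8]3[CH:9]=[CH:10][C@H:6]2[CH2:5][CH2:7]3)c1>>c1coc(-[c:11]2[cH:6][cH:10][cH:9][cH:8][cH:4]2)c1.[CH2:5]=[CH2:7]`. The reacting atoms are the two bridgeheads C6 and C8 and the saturated bridge of C5 and C7 that spans them. A furan ring sits on C11, an alkene carbon bonded directly to the bridgehead C6. The double-bond partner of C11 is C4, which is bonded to the other bridgehead, C8. A second alkene, C9 and C10, links the same two bridgeheads. No substituent stands on C5 or C7, and the furan ring is the only group that the cage carries.

Across the arrow, C6-C5 and C8-C7 break. C7-C5 rises to a double bond, and those two carbons leave as `C=C`. The carbons C11, C4, C8, C9, C10 and C6 remain as the benzene ring of `[cH:9]1[cH:10][cH:6][c:11](-c2ccco2)[cH:4][cH:8]1`, with the furan ring still on C11.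

The step drawn here, read from left to right, is a retro-Diels-Alder loss of an alkene from a bicyclooctadiene to an arene.

From the structures the forecaster reasoned that an aromatic ring and one new pi bond would be set against the loss of two carbon-carbon sigma bonds. It concluded that the electronic energy of the reaction should favour the products. The forecaster reasoned that the ring developing at the saddle point would only partly repay the cleavage of those sigma bonds. The forecaster thought the furan ring would have a slight effect on the barrier.

The first question is how high the climb stands, and that depends on the convention behind the figure. Energies are given in electronic energy at ωB97M-V/def2-TZVP//B3LYP-D3(BJ)/def2-SVP in the gas phase and a barrier is counted from the reactant at its lowest located minimum, unless something else is named. For this cage the calculation gives a 36.7 kcal/mol barrier at ωB97M-V/def2-TZVP//B3LYP-D3(BJ)/def2-SVP in the gas phase, in electronic energy, above the reactant at its lowest located minimum. The blind forecast of 37.0 kcal/mol for the barrier in electronic energy above the reactant at its lowest located minimum at ωB97M-V/def2-TZVP//B3LYP-D3(BJ)/def2-SVP in the gas phase proved 0.3 kcal/mol too high, which counts as a hit.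

The same saddle point can be counted from another zero. Taking the start of the path itself, the climb comes out as a 35.4 kcal/mol barrier at ωB97M-V/def2-TZVP//B3LYP-D3(BJ)/def2-SVP in the gas phase, in electronic energy, above the minimum at the reactant end of the path.

The method is the next thing to vary, with the structures left untouched. On the geometries optimised at B3LYP-D3(BJ)/def2-SVP, the saddle point's and those of the minima on both sides, the barrier in electronic energy above the reactant at its lowest located minimum in the gas phase comes to 30.3 kcal/mol at B3LYP-D3(BJ)/def2-SVP, 35.8 kcal/mol at M06-2X/6-31G(d), 33.7 kcal/mol at M06-2X/def2-TZVP and 36.7 kcal/mol at ωB97M-V/def2-TZVP. Set against the level of the geometries, in electronic energy in the gas phase, the change from B3LYP-D3(BJ)/def2-SVP to M06-2X/6-31G(d)//B3LYP-D3(BJ)/def2-SVP raises the barrier, counted from the reactant at its lowest located minimum, by 5.5 kcal/mol. In the companion comparison, in electronic energy in the gas phase, the change from B3LYP-D3(BJ)/def2-SVP to M06-2X/def2-TZVP//B3LYP-D3(BJ)/def2-SVP raises the barrier, counted from the reactant at its lowest located minimum, by 3.4 kcal/mol.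

What remains is where the step leads, once the ethylene fragment has left the cage.

The path closes with a reaction energy of -1.7 kcal/mol at ωB97M-V/def2-TZVP//B3LYP-D3(BJ)/def2-SVP in the gas phase, in electronic energy, between the minima at the two ends of the path. The calculation also has a reaction energy of -6.0 kcal/mol at B3LYP-D3(BJ)/def2-SVP in the gas phase, in electronic energy, between the minima at the two ends of the path. The step shows a reaction energy of 2.4 kcal/mol at ωB97M-V/def2-TZVP//B3LYP-D3(BJ)/def2-SVP in the gas phase, in electronic energy, between the separate, relaxed molecules of the two sides. The blind forecast of -12.0 kcal/mol for the reaction energy in electronic energy between the separate, relaxed molecules of the two sides at ωB97M-V/def2-TZVP//B3LYP-D3(BJ)/def2-SVP in the gas phase proved 14.4 kcal/mol too low.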